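What sits on the atoms that react? In `C[S@+:1]([CH2:2][CH:9]=[CH2:3])[CH-:6]c1ccc(C#N)cc1>>C[S:1][C@@H:6](c1ccc(C#N)cc1)[CH2:3][CH:9]=[CH2:2]`, S1 carries a formal positive charge, a methyl group, the allyl chain that starts at C2, and C6. C6 carries the formal negative charge, one hydrogen and the ring with the cyano group. Across the arrow C3-C6 forms, C2-S1 breaks, C9-C2 rises to a double bond and C3-C9 drops to a single bond. The step drawn here, read from left to right, is a [2,3]-sigmatropic rearrangement of an allylic sulfonium or ammonium ylide.

What could be said before any calculation? The forecaster reasoned that the cyanophenyl ring and the adjacent positive sulfur would stabilise the carbanion at C6. One would expect that stabilisation to lower the reactant and to make the barrier somewhat higher than for an unstabilised ylide. The forecaster pictured a compact and early transition state. The forecaster expected a large driving force for the reaction. It reasoned that the formal charges would be neutralised and that a strong carbon-carbon bond would replace a weaker carbon-sulfur bond. The forecaster also expected the benzylic stabilisation of the anion to be lost.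

Before any height can be trusted, the terms of the count have to be fixed. The setting, unless another is named: electronic energy, ωB97M-V/def2-TZVP//B3LYP-D3(BJ)/def2-SVP, the gas phase, with a barrier measured from the reactant at its lowest located minimum. For the climb, the calculation gives a barrier that comes to 12.3 kcal/mol above the reactant at its lowest located minimum, in electronic energy at ωB97M-V/def2-TZVP//B3LYP-D3(BJ)/def2-SVP in the gas phase. The blind forecast of 14.0 kcal/mol for the barrier in electronic energy above the reactant at its lowest located minimum at ωB97M-V/def2-TZVP//B3LYP-D3(BJ)/def2-SVP in the gas phase lies 1.7 kcal/mol over the calculated value and counts as a hit.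

Does the starting point of the count matter? The path itself offers a second starting point, with a barrier that comes to 13.3 kcal/mol above the minimum at the reactant end of the path, in electronic energy at ωB97M-V/def2-TZVP//B3LYP-D3(BJ)/def2-SVP in the gas phase.

How far does the number move with the method? With the saddle point and the minima on both sides kept as optimised at B3LYP-D3(BJ)/def2-SVP, the barrier in electronic energy above the reactant at its lowest located minimum in the gas phase comes to 5.4 kcal/mol at B3LYP-D3(BJ)/def2-SVP, 7.1 kcal/mol at B3LYP-D3(BJ)/def2-TZVP, 8.1 kcal/mol at PBE0-D3(BJ)/def2-SVP, 10.0 kcal/mol at PBE0-D3(BJ)/def2-TZVP and 12.3 kcal/mol at ωB97M-V/def2-TZVP. What does a change of basis set alone do? With B3LYP-D3(BJ)/def2-SVP as the reference, B3LYP-D3(BJ)/def2-TZVP//B3LYP-D3(BJ)/def2-SVP gives a barrier, counted from the reactant at its lowest located minimum, that is 1.7 kcal/mol higher, in electronic energy in the gas phase. And a change of functional alone? With B3LYP-D3(BJ)/def2-SVP as the reference, PBE0-D3(BJ)/def2-SVP//B3LYP-D3(BJ)/def2-SVP gives a barrier, counted from the reactant at its lowest located minimum, that is 2.7 kcal/mol higher, in electronic energy in the gas phase. And both changes at once? With B3LYP-D3(BJ)/def2-SVP as the reference, PBE0-D3(BJ)/def2-TZVP//B3LYP-D3(BJ)/def2-SVP gives a barrier, counted from the reactant at its lowest located minimum, that is 4.6 kcal/mol higher, in electronic energy in the gas phase.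

What happens once a continuum surrounds the molecule? At B3LYP-D3(BJ)/def2-SVP, in electronic energy, a conductor-like polarizable continuum model of toluene in place of the gas phase raises the barrier, counted from the reactant at its lowest located minimum, by 1.3 kcal/mol. And with the other model of the same solvent? At B3LYP-D3(BJ)/def2-SVP, in electronic energy, the SMD (solvation model based on density) continuum model of toluene in place of the gas phase raises the barrier, counted from the reactant at its lowest located minimum, by 1.5 kcal/mol. A second solvent gets the same two tests. At B3LYP-D3(BJ)/def2-SVP, in electronic energy, a conductor-like polarizable continuum model of acetonitrile in place of the gas phase raises the barrier, counted from the reactant at its lowest located minimum, by 2.6 kcal/mol. At B3LYP-D3(BJ)/def2-SVP, in electronic energy, the SMD (solvation model based on density) continuum model of acetonitrile in place of the gas phase raises the barrier, counted from the reactant at its lowest located minimum, by 2.7 kcal/mol.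

Where does the step lead? The path ends with a reaction energy of -44.2 kcal/mol between the minima at the two ends of the path, in electronic energy at ωB97M-V/def2-TZVP//B3LYP-D3(BJ)/def2-SVP in the gas phase. Next comes a reaction energy of -44.1 kcal/mol between the minima at the two ends of the path, in electronic energy at B3LYP-D3(BJ)/def2-SVP in the gas phase. The calculation also has a reaction energy of -47.2 kcal/mol between the reactant and the product, each at its lowest located minimum, in electronic energy at ωB97M-V/def2-TZVP//B3LYP-D3(BJ)/def2-SVP in the gas phase. The blind forecast of -36.0 kcal/mol for the reaction energy in electronic energy between the reactant and the product, each at its lowest located minimum at ωB97M-V/def2-TZVP//B3LYP-D3(BJ)/def2-SVP in the gas phase lies 11.2 kcal/mol over the calculated value.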